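The forecaster had the drawn structures, the bonds that change, the level, the medium and the question in front of it. It had no number of the calculation.

The step as drawn is `Fc1cc(F)cc(/[CH:8]=[CH:6]/[CH2:1][B:9](F)F)c1>>Fc1cc(F)cc([C@@H:8]([B:9](F)F)[CH:6]=[CH2:1])c1`. As drawn, from left to right, this step is a 1,3-borotropic shift of an allylboron compound. Read from the drawing, boron leaves the methylene end C1 and bonds to C8, the carbon that carries the difluorophenyl ring. So B9-C1 breaks and B9-C8 forms, while C6-C8 drops to a single bond and C1-C6 rises to a double bond.

What barrier would the structures suggest? The forecaster reasoned that the two fluorines feed lone-pair density into the empty p orbital on B9. That donation should make boron a weaker acceptor and should push the barrier above that of an alkyl-substituted borane. The forecaster expected the ring on C8 to stabilise partial charge at that carbon and to temper the barrier somewhat.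

What should the saddle point look like? The forecaster pictured boron above the middle of the allyl framework with B9-C1 and B9-C8 both partial. Both bonds should be stretched beyond a normal single bond. The forecaster reasoned that the ring conjugates with the alkene in the reactant and that the product keeps a simple terminal vinyl group. The step should then be somewhat uphill, and the transition state should be central. The forecaster expected B9-C1 to be shorter than B9-C8 at the saddle point, with the secondary, ring-bearing carbon C8 as part of the reason.

How long is the bond that breaks? The path opens with B9-C1 measuring 1.57 Å at the reactant end of the path, and the saddle point has B9-C1 measuring 1.87 Å at the transition state. The forecast of 2.05 Å for B9-C1 is 0.18 Å longer than the calculated value.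

And the bond that forms? The path ends with B9-C8 measuring 1.58 Å at the product end of the path, and the optimised saddle point has B9-C8 measuring 1.82 Å at the transition state. The forecast of 2.25 Å for B9-C8 is 0.43 Å longer than the calculated value. B9-C8 at the transition state, 1.82 Å, is shorter than B9-C1, 1.87 Å.

What moves at the saddle point? The calculation locates a single imaginary frequency of 490i cm-1 there. B9-C1 makes up 55% of the stretching of the two forming and breaking bonds in the imaginary mode, and B9-C8 makes up 45% of the stretching of the two forming and breaking bonds in the imaginary mode.

How far have the bonds come at that point? Charges are IAO charges and bond orders are Wiberg bond orders in the IAO basis, at B3LYP-D3(BJ)/def2-SVP. The boron bonds show a bond order of 0.52 for B9-C8 at the transition state and a bond order of 0.49 for B9-C1. The carbon frame shows a bond order of 1.32 for C1-C6 and a bond order of 1.21 for C6-C8. B9-C8 stands at 56% of its change in bond order, and B9-C1 stands at 50% of its change in bond order. On average the two forming and breaking bonds stand at 53% of their change in bond order, alongside a synchronicity of 0.94 at the transition state. The blind forecast that the transition state would be central holds: this is a central transition state.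

Where does the charge sit? On boron the calculation has a charge of 0.74 e on B9 at the reactant end of the path and a charge of 0.67 e on B9 at the transition state. The carbon that boron leaves has a charge of -0.44 e on C1 at the reactant end of the path and a charge of -0.35 e on C1 at the transition state. The carbon that receives boron has a charge of -0.15 e on C8 at the reactant end of the path and a charge of -0.22 e on C8 at the transition state.

How high is the step? The level is ωB97M-V/def2-TZVP//B3LYP-D3(BJ)/def2-SVP in the gas phase, the energies are given in enthalpy and a barrier is counted from the reactant at its lowest located minimum, unless something else is named. Between its two ends stands a reaction energy that comes to 5.7 kcal/mol in enthalpy between the reactant and the product, each at its lowest located minimum at ωB97M-V/def2-TZVP//B3LYP-D3(BJ)/def2-SVP in the gas phase.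

Does a continuum medium move the barrier? Going from the gas phase to the SMD (solvation model based on density) continuum model of acetonitrile at B3LYP-D3(BJ)/def2-SVP, in electronic energy, lowers the barrier, counted from the reactant at its lowest located minimum, by 1.4 kcal/mol. For the other solvent, going from the gas phase to the SMD (solvation model based on density) continuum model of toluene at B3LYP-D3(BJ)/def2-SVP, in electronic energy, moves the barrier, counted from the reactant at its lowest located minimum, by 0.5 kcal/mol: the two values count as about the same.

What remains is the height of the climb itself, method by method. On the geometries optimised at B3LYP-D3(BJ)/def2-SVP, the saddle point's and those of the minima on both sides, the barrier in enthalpy above the reactant at its lowest located minimum in the gas phase comes to 31.7 kcal/mol at B3LYP-D3(BJ)/def2-SVP, 26.9 kcal/mol at PBE0-D3(BJ)/def2-SVP, 31.1 kcal/mol at ωB97X-D/6-311+G(d,p), 31.9 kcal/mol at ωB97X-D/def2-TZVP and 30.8 kcal/mol at ωB97M-V/def2-TZVP. The blind forecast of 20.0 kcal/mol for the barrier in enthalpy above the reactant at its lowest located minimum at ωB97M-V/def2-TZVP//B3LYP-D3(BJ)/def2-SVP in the gas phase lies 10.8 kcal/mol under the calculated value.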